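`[F:9][C:4][F:8].CC(C)(c1cccc(F)c1)[C:5]#[CH:6]>>CC(C)(c1cccc(F)c1)[C:5]1=[CH:6][C:4]1([F:9])[F:8]`

`[F:9][C:4][F:8].CC(C)(c1ccc(C(F)(F)F)cc1)[C:5]#[CH:6]>>CC(C)(c1ccc(C(F)(F)F)cc1)[C:5]1=[CH:6][C:4]1([F:9])[F:8]`

As drawn, from left to right, either reaction is an addition of a singlet carbene to an alkyne (a cyclopropene forms).

What stays the same in both reactions is the carbene and the reacting end of the alkyne. The carbene is difluorocarbene: one carbon, C4, carrying two fluorines, F8 and F9. The alkyne is a terminal one: C6 carries a hydrogen, and C5, joined to C6 by a triple bond, carries a quaternary carbon with two methyl groups and an aryl ring. In both reactions C4 forms two new bonds, C4-C6 and C4-C5, and no bond is drawn as breaking. C5-C6, a triple bond in the alkyne, is drawn as a double bond in the product, and C4, C5 and C6 make up a three-membered ring.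

In the 3-fluorophenyl member the aryl ring has one fluorine, meta to the point of attachment. In the 4-(trifluoromethyl)phenyl member the ring has a trifluoromethyl group, para to the point of attachment. That ring substituent is the one group changed. It sits neither on a reacting atom nor next to one: C5 is bonded to the quaternary carbon, that carbon to the ring, and the substituent stands on the ring, further off.

Each product is a cyclopropene: C4 carries F8 and F9, C6 keeps its hydrogen, and C5 carries the quaternary carbon with its methyl groups and its aryl ring.

The barriers are given at B3LYP-D3(BJ)/def2-SVP, in the gas phase, all of them; the zero of both barriers is the separated molecules; which barrier is the lower is said only for gaps over 1.0 kcal/mol; no structure is optimised anew for the other kind of energy: geometries and harmonic frequencies are those of B3LYP-D3(BJ)/def2-SVP; for the free energies every molecule counts as an ideal gas at 1 atm and 298.15 K; the free energy, unlike the electronic energy, counts that two separate molecules give up free motion to reach one saddle point. For the 3-fluorophenyl member the barrier in electronic energy is 5.7 kcal/mol, for the 4-(trifluoromethyl)phenyl member it is 4.1 kcal/mol; between the two lies a gap of 1.6 kcal/mol, the 4-(trifluoromethyl)phenyl member being the lower. The 3-fluorophenyl member comes to a barrier of 17.5 kcal/mol in free energy, the 4-(trifluoromethyl)phenyl member to one of 16.7 kcal/mol; with 0.8 kcal/mol between the two, the barriers are too close to call. Between electronic energy and free energy the two barriers move by +11.8 kcal/mol (the 3-fluorophenyl member) and +12.6 kcal/mol (the 4-(trifluoromethyl)phenyl member); the gap, the 4-(trifluoromethyl)phenyl member's barrier less the 3-fluorophenyl member's, goes from -1.6 kcal/mol to -0.8 kcal/mol: a move of 0.8 kcal/mol. Taking the counted pairs of the class together, 79 pairs of 36 reactions, a single barrier moves by a median of 11.8 kcal/mol, the gap of a pair by a median of 0.2 kcal/mol, signs left aside; eight of ten gaps stay within 0.5 kcal/mol; 33 of the pairs have a gap that is called in electronic energy: in free energy the order is kept in 30 of these, turned round in none and too close to call in 3; the count takes in this pair too. Where a further pair of the class comes in, carry the gap over from electronic energy to free energy unchanged and allow 0.5 kcal/mol, which covers eight cases of ten; a barrier by itself moves by 11.8 kcal/mol in the median, at least twice as far as a gap (0.2 kcal/mol); none of these numbers says how accurate the harmonic treatment is. The gap of this pair moves by 0.8 kcal/mol, which lies beyond the 0.5 kcal/mol that covers eight cases of ten; the order of the two is called in electronic energy and too close to call in free energy.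

How often such an estimate holds was counted on some computed cases of the class; for further cases it may hold less often.

The electronic barriers are better taken from ωB97M-V/def2-TZVP, which on the same geometries gives 12.3 kcal/mol for the 3-fluorophenyl member and 11.4 kcal/mol for the 4-(trifluoromethyl)phenyl member.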